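`c1ccc([C:6]2=[N:5][C@@H:3](c3ncco3)[CH2:4]2)cc1`

A phenyl group sits on C6 and an oxazole ring sits on C3 in the step `c1ccc([C:6]2=[N:5][C@@H:3](c3ncco3)[CH2:4]2)cc1>>c1ccc([C:6](/[N:5]=[CH:3]\c2ncco2)=[CH2:4])cc1`. As drawn, from left to right, this step is a four-electron ring opening of a 1-azetine. The reactant holds a ring of four atoms, joined in the order C6, N5, C3, C4 and back to C6. The one double bond of this ring lies between C6 and N5. C6 bears the phenyl group directly, and it has no hydrogen. N5 carries neither hydrogen nor substituent; its two neighbours are the ring atoms C6 and C3. C3 bears one hydrogen and the oxazole ring, which is attached through the carbon between its nitrogen and its oxygen. C3 is also the stereocentre of the molecule as drawn. C4 is a methylene group with two hydrogens and has no bond to N5. The two substituents therefore stand on the ring carbons on either side of N5.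

One bond breaks: C4-C3, the single bond between the methylene carbon and the carbon that bears the oxazole ring. No bond forms between atoms that were unbonded in the reactant; the other three changes are changes of bond order. C4-C6 rises to a double bond, N5-C3 rises to a double bond, and C6-N5 drops to a single bond. The phenyl and oxazole rings keep all their bonds, and every hydrogen stays on its carbon. The four-membered ring is gone in the product, an open chain that ends in a methylene group at C4, and the stereocentre at C3 is gone too.

In this class one molecule passes through the saddle point; level, geometries and harmonic frequencies: B3LYP-D3(BJ)/def2-SVP, gas phase; both barriers count from the reactant at its lowest located minimum. Zero-point energy is what a molecule's vibrations keep at absolute zero; a barrier takes in its change from starting point to saddle point. The barrier goes from 33.8 kcal/mol in electronic energy to 31.9 kcal/mol with zero-point energy: by -1.9 kcal/mol. 329 reactions counted for the class: a median correction of -1.8 kcal/mol, four in five between -2.1 kcal/mol and -1.5 kcal/mol. What to try on a further reaction of the class: take off 1.8 kcal/mol, allow a margin of 0.3 kcal/mol; at least four cases in five stayed inside that. 33.8 kcal/mol less 1.8 kcal/mol leaves 32.0 kcal/mol; computed: 31.9 kcal/mol; the gap, 0.1 kcal/mol, lies inside the margin.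

How often such an estimate holds was counted on some computed cases of the class; for further cases it may hold less often.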